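`Clc1ccc(/[CH:7]=[S+:1]/[O-:2])cc1.Cl[C:4]#[CH:6]`

The ring of reacting atoms at the saddle point holds five atoms, C7, S1, O2, C6 and C4, and the step that passes through it is drawn as `Clc1ccc(/[CH:7]=[S+:1]/[O-:2])cc1.Cl[C:4]#[CH:6]>>Clc1ccc([C@H:7]2[S:1][O:2][CH:6]=[C:4]2Cl)cc1`. Two molecules stand on the left. In `[O-:2]/[S+:1]=[CH:7]/c1ccc(Cl)cc1`, C7 bears one hydrogen and a para-chlorophenyl ring and is double-bonded to S1, and S1 carries O2; the drawing puts a formal positive charge on S1 and a formal negative charge on O2. These three atoms make a chain with C7 and O2 at its ends. In `[CH:6]#[C:4]Cl`, a triple bond joins C4, which bears the chlorine, to C6, which bears the hydrogen. Each end of the chain meets one carbon of the triple bond, C7 meeting C4 and O2 meeting C6. C7-C4 forms and O2-C6 forms. C7-S1 drops to a single bond, and C4-C6 drops to a double bond. The product `Cl[C:4]1=[CH:6][O:2][S:1][C@@H:7]1c1ccc(Cl)cc1` carries no formal charges. As drawn, S1 is bonded to C7 and O2, O2 to S1 and C6, and C4 and C6 share the double bond inside the product's ring. The chlorine stands on C4, next to C7, and the hydrogen on C6, next to O2. C7 now has four different neighbours, namely its hydrogen, the para-chlorophenyl ring, S1 and C4, and is drawn with a defined configuration. The drawing fixes connectivity alone: it leaves open how high the saddle point stands and in what order the two new bonds appear.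

Each number in a solvent rests on single points at the gas-phase geometries, in electronic energy at B3LYP-D3(BJ)/def2-SVP, and is set against the gas phase; the barrier is counted from the complex of the two partners; up to 0.5 kcal/mol counts as about the same. For this step the calculation finds a barrier of 17.3 kcal/mol in the gas phase. In acetonitrile the conductor-like model raises the barrier by 0.6 kcal/mol and SMD lowers it by 0.5 kcal/mol: the second counts as about the same as in the gas phase. In toluene the conductor-like model raises the barrier by 0.3 kcal/mol and SMD lowers it by 0.4 kcal/mol: both count as about the same as in the gas phase. In the conductor-like model the barrier comes out about the same in acetonitrile and in toluene: 0.3 kcal/mol apart. By charge is meant the IAO charge. The labelled atoms are C7, S1 and O2 of the chain and C4 and C6 of the triple bond; at them C7-C4 forms, O2-C6 forms, C7-S1 drops to a single bond, C4-C6 drops to a double bond, and O2-S1 stands single in both drawings. The labelled atoms bear 0.42 e less charge, whatever its sign, at the transition state than at the reactant end of the path. Take 100 steps computed alike whose labelled atoms bear over 0.10 e less charge, signs aside, at the transition state: acetonitrile in the conductor-like model lowers the barrier in 31 of them, leaves it about the same in 36 and raises it in 33; this step is among the 33 with the higher barrier; in SMD acetonitrile leaves this step's barrier about the same.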